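Take the reaction as drawn, `CC(=O)c1cccc(/[N:8]=[CH:2]/[CH:6]=[C:5](/C)[CH3:4])c1>>CC(=O)c1cccc([NH:8]/[CH:2]=[CH:6]\[C:5](C)=[CH2:4])c1`, and look at what sits on the reacting atoms. N8 carries an aryl ring with an acetyl group on it and is double-bonded to C2. C2 bears one hydrogen and is joined to C6, C6 is double-bonded to C5, and C5 carries two methyl groups. One of these methyl groups is C4, and H4 sits on it. Which bonds must change? The H4-C4 bond breaks and the H4-N8 bond forms. Along the chain, C4-C5 rises to a double bond, C5-C6 drops to a single bond, C6-C2 rises to a double bond and C2-N8 drops to a single bond.

The step drawn here, read from left to right, is a [1,5] sigmatropic shift of hydrogen from a methyl group, cis to the imine carbon and facing the lone pair of nitrogen, to the nitrogen of a 1-azadiene, giving a dienamine.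

What would you expect from the structures alone? The forecaster mistook the methyl carbon-hydrogen bond, which is allylic, for an unactivated one, and reasoned that this bond must be cleaved with no charge separation to help it. It thought that the chain must pucker to bring the two end atoms close. The nitrogen end should accept the hydrogen somewhat better than a carbon end, because its lone pair should be available and the new bond should be strong. The barrier was expected to lie a little below that of the all-carbon case.

The forecaster expected two effects to compete in the reaction energy. The imine form should be preferred over the enamine form, and the trade of a trisubstituted internal double bond for a terminal methylene should add to that cost. The forecaster reasoned that conjugation of the nitrogen lone pair with the diene and the acetyl-bearing aryl ring would recover part of the loss. The product was expected to remain above the reactant.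

Now to the calculation. First fix the convention: unless the sentence names something else, read every energy as electronic energy at ωB97M-V/def2-TZVP on geometries from B3LYP-D3(BJ)/def2-SVP in the gas phase and every barrier as measured from the reactant at its lowest located minimum. How high is the barrier? The calculation finds a barrier that comes to 29.4 kcal/mol above the reactant at its lowest located minimum, in electronic energy at ωB97M-V/def2-TZVP//B3LYP-D3(BJ)/def2-SVP in the gas phase. The blind forecast of 35.0 kcal/mol for the barrier in electronic energy above the reactant at its lowest located minimum at ωB97M-V/def2-TZVP//B3LYP-D3(BJ)/def2-SVP in the gas phase lies 5.6 kcal/mol over the calculated value.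

From where do you count? The path has a minimum of its own at the reactant end, and that gives you another starting point. Counted from there, you have a barrier that comes to 28.9 kcal/mol above the minimum at the reactant end of the path, in electronic energy at ωB97M-V/def2-TZVP//B3LYP-D3(BJ)/def2-SVP in the gas phase.

What happens when you change the method and keep the structures? Keeping the structures of the saddle point and of the minima on both sides as B3LYP-D3(BJ)/def2-SVP gave them, the barrier in electronic energy above the reactant at its lowest located minimum in the gas phase is 25.5 kcal/mol at B3LYP-D3(BJ)/def2-SVP, 30.9 kcal/mol at M06-2X/6-31G(d), 26.9 kcal/mol at ωB97X-D/def2-SVP and 29.4 kcal/mol at ωB97M-V/def2-TZVP. Now set two of these against the method that supplied the geometries. From B3LYP-D3(BJ)/def2-SVP to M06-2X/6-31G(d)//B3LYP-D3(BJ)/def2-SVP the barrier, counted from the reactant at its lowest located minimum, rises by 5.4 kcal/mol; both barriers are in electronic energy in the gas phase. Likewise, from B3LYP-D3(BJ)/def2-SVP to ωB97X-D/def2-SVP//B3LYP-D3(BJ)/def2-SVP the barrier, counted from the reactant at its lowest located minimum, rises by 1.4 kcal/mol; both barriers are in electronic energy in the gas phase.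

Where does the step lead? The path has a reaction energy that comes to 2.0 kcal/mol between the minima at the two ends of the path, in electronic energy at ωB97M-V/def2-TZVP//B3LYP-D3(BJ)/def2-SVP in the gas phase. It also has a reaction energy that comes to 1.0 kcal/mol between the minima at the two ends of the path, in electronic energy at B3LYP-D3(BJ)/def2-SVP in the gas phase. The step has a reaction energy that comes to 2.5 kcal/mol between the reactant and the product, each at its lowest located minimum, in electronic energy at ωB97M-V/def2-TZVP//B3LYP-D3(BJ)/def2-SVP in the gas phase. The blind forecast of 4.0 kcal/mol for the reaction energy in electronic energy between the reactant and the product, each at its lowest located minimum at ωB97M-V/def2-TZVP//B3LYP-D3(BJ)/def2-SVP in the gas phase lies 1.5 kcal/mol over the calculated value and counts as a hit.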